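I start with what the drawing gives me. The diene is `C[C:8]1=[CH:4][CH:5]=[CH:3]C1`. It is a five-membered ring. A methyl group sits on C8, one end of the diene, and C3, the other end, carries a hydrogen atom. One ring methylene links C3 back to C8. The dienophile is `O=C[C:9](Cl)=[CH2:6]`. C9 bears a chlorine atom and an aldehyde group. C6 is a plain methylene end.

Now the fork. Two bonds form on every path, and I see two ways to pair the ends. On the ortho paths, C8-C9 forms and C3-C6 forms. On the meta paths, C8-C6 forms and C3-C9 forms. Each pairing comes as endo and as exo. That gives me four paths. The other changes are shared. C4-C5 rises to a double bond. C8-C4 and C5-C3 drop to single bonds. C9-C6 drops to a single bond. In each transition state the reacting atoms form a ring of six atoms. Written out for the endo ortho path, the step is `C[C:8]1=[CH:4][CH:5]=[CH:3]C1.O=C[C:9](Cl)=[CH2:6]>>C[C@@:8]12C[C@@H:3]([CH:5]=[CH:4]1)[CH2:6][C@@:9]2(Cl)C=O`. The exo meta path ends in `C[C@]12C=C[C@H](C1)[C@](Cl)(C=O)C2`, the exo ortho path in `C[C@@]12C=C[C@@H](C1)C[C@@]2(Cl)C=O`, and the endo meta path in `C[C@@]12C=C[C@@H](C1)[C@](Cl)(C=O)C2`. The endo ortho path ends in `C[C@]12C=C[C@H](C1)C[C@@]2(Cl)C=O`.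

Which path should have which barrier? The forecaster reasoned that the methyl group on C8 would raise the orbital coefficient most at C3. It thought that the aldehyde and the chlorine on C9 would make C6 the most electron-poor site of the dienophile. The best orbital match should then join C3 to C6 and C8 to C9. The forecaster expected that the meta paths would lack that match and lie higher. The forecaster argued that the endo arrangement would let the carbonyl carbon reach C4 and C5 and lower the barrier slightly. The forecaster judged that the exo meta path would have neither the match nor the carbonyl contact. The forecaster expected that the barriers would rise from endo ortho through exo ortho and endo meta to exo meta.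

Now the barriers. The level is ωB97M-V/def2-TZVP//B3LYP-D3(BJ)/def2-SVP in the gas phase and the energies are given in electronic energy, unless something else is named; a barrier is counted from the separated molecules. The blind forecast that the barriers would rise in the order the endo ortho path, the exo ortho path, the endo meta path and the exo meta path holds as far as the calculation tells them apart: in rising order of the barrier in electronic energy above the separated molecules at ωB97M-V/def2-TZVP//B3LYP-D3(BJ)/def2-SVP in the gas phase: the endo ortho path, 8.8 kcal/mol, and the exo ortho path, 9.0 kcal/mol, about the same; the exo meta path, 10.3 kcal/mol, and the endo meta path, 11.0 kcal/mol, about the same.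

I set the two ortho paths side by side. The barrier in electronic energy above the separated molecules at ωB97M-V/def2-TZVP//B3LYP-D3(BJ)/def2-SVP in the gas phase of the exo ortho path and that of the endo ortho path lie 0.2 kcal/mol apart, which counts as about the same. The endo ortho path and the exo ortho path lie too close to name a winner. Next I take the exo meta path against the endo ortho path. The barrier in electronic energy above the separated molecules at ωB97M-V/def2-TZVP//B3LYP-D3(BJ)/def2-SVP in the gas phase of the exo meta path lies 1.5 kcal/mol above that of the endo ortho path. The endo meta path gets the same comparison. The barrier in electronic energy above the separated molecules at ωB97M-V/def2-TZVP//B3LYP-D3(BJ)/def2-SVP in the gas phase of the endo meta path lies 2.2 kcal/mol above that of the endo ortho path. The four barriers span a range of 2.2 kcal/mol between the lowest and the highest value of the barrier in electronic energy above the separated molecules at ωB97M-V/def2-TZVP//B3LYP-D3(BJ)/def2-SVP in the gas phase in the series.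

What do the four transition states look like? For the progress of each bond, the bond orders are of Wiberg's kind, in the IAO basis, at B3LYP-D3(BJ)/def2-SVP. The transition state is early in all four paths.

I begin with the endo ortho path. C8-C9 at the transition state of the endo ortho path, 2.87 Å, is longer than C3-C6, 1.99 Å. In bond order, C8-C9 has made 12% of its change in bond order at the transition state of the endo ortho path, and C3-C6 has made 49% of its change in bond order. At the transition state of the endo ortho path, C3-C6 is further along than C8-C9.

Now the exo meta path, with the other pairing. C3-C9 at the transition state of the exo meta path, 2.59 Å, is longer than C8-C6, 2.01 Å. Turning to bond order, C8-C6 has made 50% of its change in bond order at the transition state of the exo meta path, and C3-C9 has made 21% of its change in bond order. C8-C6 is further along than C3-C9 at the transition state of the exo meta path.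

Back to the ortho pairing, this time exo. C8-C9 at the transition state of the exo ortho path, 2.86 Å, is longer than C3-C6, 1.98 Å. The progress reads the same way for me: C8-C9 has made 13% of its change in bond order at the transition state of the exo ortho path, and C3-C6 has made 50% of its change in bond order. At the transition state of the exo ortho path, C3-C6 is further along than C8-C9.

The endo meta path remains. C8-C6 at the transition state of the endo meta path, 2.02 Å, is shorter than C3-C9, 2.56 Å. For its two new bonds, C8-C6 has made 50% of its change in bond order at the transition state of the endo meta path, and C3-C9 has made 21% of its change in bond order. At the transition state of the endo meta path, C3-C9 is less advanced than C8-C6.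

One question is left. Where do the four products lie against the starting molecules? In rising order of the reaction energy in electronic energy between the separate, relaxed molecules of the two sides at ωB97M-V/def2-TZVP//B3LYP-D3(BJ)/def2-SVP in the gas phase: the exo meta path, -31.7 kcal/mol, and the exo ortho path, -31.5 kcal/mol, and the endo meta path, -31.4 kcal/mol, and the endo ortho path, -30.9 kcal/mol, about the same.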